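Bonds to make and break, straight off the drawing: `Br[C:6]([CH:4]=[CH2:9])=[CH2:7].CC(C)(C)[C:2](c1ccccc1)=[S:8]>>CC(C)(C)[C@:2]1(c2ccccc2)[CH2:7][C:6](Br)=[CH:4][CH2:9][S:8]1`. As drawn, from left to right, this step is a hetero-Diels-Alder reaction of a diene with a thiocarbonyl compound.

Two new bonds appear on the product side: C7-C2 and C9-S8. No atom loses a neighbour here; what goes is double bonds. C2-S8 drops to a single bond, C7-C6 drops to a single bond, C4-C9 drops to a single bond, and C6-C4 rises to a double bond.

Left side, first molecule: `[CH2:9]=[CH:4][C:6](=[CH2:7])Br`, a chain of four carbons in the order C7, C6, C4, C9, with double bonds at C7-C6 and C4-C9 and a single bond at C6-C4 between them. Worth remembering for later: C7 and C9 are the two methylene ends, C4 carries one hydrogen, and C6 carries the bromine. Left side, second molecule: `CC(C)(C)[C:2](=[S:8])c1ccccc1`, the thiocarbonyl partner, where C2 carries a tert-butyl group and a phenyl ring beside its double bond to the sulfur S8.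

Right side: `CC(C)(C)[C@:2]1(c2ccccc2)[CH2:7][C:6](Br)=[CH:4][CH2:9][S:8]1`, one molecule with a six-membered ring running C2, C7, C6, C4, C9, S8, so five carbons and one sulfur. The ring has one double bond, with the bromine on one of its carbons. C7 and C9 are methylene groups of the ring. C2 has four different neighbours, namely S8, C7, the tert-butyl group and the phenyl ring, and the product is drawn as one stereoisomer at that centre.

The energies are electronic, in the gas phase; the two levels differ in how the energy is computed, not in the structures: the geometries are those of B3LYP-D3(BJ)/def2-SVP; by reaction energy is meant the difference between the separate, relaxed molecules of the two sides. At B3LYP/def2-SVP this step's reaction energy is -24.0 kcal/mol; at B3LYP-D3(BJ)/def2-SVP it is -38.4 kcal/mol: the reaction energy shifts by -14.4 kcal/mol. For this class (160 counted steps), the same change of level shifts the reaction energy by -11.5 kcal/mol in the median, by -14.2 kcal/mol to -7.9 kcal/mol in eight of ten; among those counted, this step lies under that span. For a further step of this class, the reaction energy at B3LYP-D3(BJ)/def2-SVP is estimated as the one at B3LYP/def2-SVP less 11.5 kcal/mol, usually to within 3.6 kcal/mol, that span's farthest reach from its median; it is the shift's spread that the margin measures: how near either level comes to the true value is another matter. Worked on this step, -24.0 kcal/mol less 11.5 kcal/mol makes -35.5 kcal/mol; the value computed at B3LYP-D3(BJ)/def2-SVP is -38.4 kcal/mol, a gap of 2.9 kcal/mol, inside the margin; the rule aside, 14.4 kcal/mol separates the value at B3LYP/def2-SVP from the value at B3LYP-D3(BJ)/def2-SVP; since the margin is the span's longer side, a step beyond the end nearer the median can still lie inside it.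

How often such an estimate holds was counted on some computed cases of the class; for further cases it may hold less often.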